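`CC1=C[C@H](O)[C@H]2C[C@](C)(O)CC[C@@H]2[C@@]1(C)[C:7]([O:3][CH2:1][CH:6]=[CH2:4])=[CH2:8]`

How high is the barrier for trading the C1-O3 bond for a C4-C8 bond in this molecule?

The step as drawn: `CC1=C[C@H](O)[C@H]2C[C@](C)(O)CC[C@@H]2[C@@]1(C)[C:7]([O:3][CH2:1][CH:6]=[CH2:4])=[CH2:8]>>CC1=C[C@H](O)[C@H]2C[C@](C)(O)CC[C@@H]2[C@@]1(C)[C:7](=[O:3])[CH2:8][CH2:4][CH:6]=[CH2:1]`

In kind, the step is the Claisen rearrangement of an allyl enol ether.

Reading the labels on the reactant side: O3 links C7 and C1. C7 has a double bond to the methylene carbon C8. C1 is a methylene carbon bonded to C6, and C6 has a double bond to the methylene carbon C4. Besides O3 and C8, C7 has one further neighbour, a ring carbon that carries a methyl group and no hydrogen. That ring carbon is also bonded to a ring alkene carbon bearing a methyl group. The rest of the molecule is a fused pair of six-membered rings with two hydroxyl groups.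

Now the bookkeeping. C4-C8 forms and C1-O3 breaks. In the drawn product, C7-C8 turns into a single bond and O3-C7 turns into a double bond, giving a carbonyl group at C7. C6-C1 becomes double and C4-C6 becomes a single bond, so the alkene now sits at the far end of the new chain.

One convention for these notes: the Wiberg bond orders are those of GFN2-xTB.

Open questions for the saddle point: how long are C4-C8 and C1-O3 there? What bond orders go with those lengths? And how far have the bonds around C7 and C6 moved between their drawn single and double forms?

The saddle-point geometry shows 2.21 Å for C4-C8 and 1.85 Å for C1-O3 at the saddle. The forming bond comes with a C4-C8 bond order of 0.35, and the breaking bond with a C1-O3 bond order of 0.49. Around C7 the computation gives a C7-C8 bond order of 1.48 and an O3-C7 bond order of 1.36. Around C6 it has a C6-C1 bond order of 1.35 and a C4-C6 bond order of 1.55.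

For scale, the optimised structures have a C1-O3 separation of 1.42 Å at the path's start, and C4-C8 measuring 1.54 Å at the path's product end.

That leaves the energies, and for them, gas-phase electronic energy is meant, measured from the reactant-side minimum, if nothing else is said. The structures and energies were obtained with OrbMol v2 (a neural network potential).

So what does the step cost? The calculation assigns it a barrier of 33.2 kcal/mol. The barrier belongs to one initial conformer.

And where does the step finish on the energy scale? It comes with a -22.4 kcal/mol reaction energy from one end of the path to the other. The potential imitates ωB97M-V with def2-TZVPD. To agree with DFT on steps of this kind, the energy of the saddle point was lowered by three tenths of a kcal/mol.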